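The bonds to be made in `[CH2:3]=[N+:8]=[N-:6].CC(C)[C:9]#[C:1]C>>CC(C)[C:9]1=[C:1](C)[CH2:3][N:8]=[N:6]1` are two: C3-C1 and N6-C9. C3 is the methylene carbon and N6 the terminal nitrogen, while C1 carries the methyl group and C9 the isopropyl group. No bond has to break outright as drawn. C3-N8 drops to a single bond. C1-C9 is drawn triple on the left and double on the right. In the product, C1, C3, N8, N6 and C9 make a ring of five atoms. As drawn, from left to right, this step is a 1,3-dipolar cycloaddition of a diazo compound to an alkyne.

The saddle point and the minima on both sides were optimised at B3LYP-D3(BJ)/def2-SVP, and every other level discussed here is a single point on those geometries. At the saddle point the reacting atoms form a ring of five atoms. Two questions are open for this one case. How far from the reference does each of the other levels place the barrier? And how high does the barrier then stand at each of them?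

The setting, unless another is named: electronic energy, B3LYP-D3(BJ)/def2-SVP, the gas phase, with a barrier measured from the separated molecules.

Begin with B3LYP/def2-SVP, which keeps the basis set of the geometry's own level: with B3LYP-D3(BJ)/def2-SVP as the reference, B3LYP/def2-SVP//B3LYP-D3(BJ)/def2-SVP gives a barrier, counted from the separated molecules, that is 6.2 kcal/mol higher, in electronic energy in the gas phase. A different functional on that basis set comes next: with B3LYP-D3(BJ)/def2-SVP as the reference, PBE0-D3(BJ)/def2-SVP//B3LYP-D3(BJ)/def2-SVP moves the barrier, counted from the separated molecules, by no more than 0.5 kcal/mol, in electronic energy in the gas phase: the two values count as about the same. Two further levels share one functional and differ in basis set. For the first of the two, with B3LYP-D3(BJ)/def2-SVP as the reference, M06-2X/6-31G(d)//B3LYP-D3(BJ)/def2-SVP gives a barrier, counted from the separated molecules, that is 1.4 kcal/mol higher, in electronic energy in the gas phase. Its partner stands as follows in the same terms: with B3LYP-D3(BJ)/def2-SVP as the reference, M06-2X/6-311+G(d,p)//B3LYP-D3(BJ)/def2-SVP gives a barrier, counted from the separated molecules, that is 3.0 kcal/mol higher, in electronic energy in the gas phase. One level remains, with its own functional and its own basis set: with B3LYP-D3(BJ)/def2-SVP as the reference, ωB97X-D/def2-TZVP//B3LYP-D3(BJ)/def2-SVP gives a barrier, counted from the separated molecules, that is 5.5 kcal/mol higher, in electronic energy in the gas phase.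

How high, then, is the saddle point at each level? The reference itself has a barrier that comes to 16.1 kcal/mol above the separated molecules, in electronic energy at B3LYP-D3(BJ)/def2-SVP in the gas phase. In the same order of levels, the calculation arrives next at a barrier that comes to 22.3 kcal/mol above the separated molecules, in electronic energy at B3LYP/def2-SVP//B3LYP-D3(BJ)/def2-SVP in the gas phase. Then comes a barrier that comes to 15.6 kcal/mol above the separated molecules, in electronic energy at PBE0-D3(BJ)/def2-SVP//B3LYP-D3(BJ)/def2-SVP in the gas phase. The pair with one functional and two basis sets offers a barrier that comes to 17.5 kcal/mol above the separated molecules, in electronic energy at M06-2X/6-31G(d)//B3LYP-D3(BJ)/def2-SVP in the gas phase, and then a barrier that comes to 19.1 kcal/mol above the separated molecules, in electronic energy at M06-2X/6-311+G(d,p)//B3LYP-D3(BJ)/def2-SVP in the gas phase. The remaining level ends the series with a barrier that comes to 21.6 kcal/mol above the separated molecules, in electronic energy at ωB97X-D/def2-TZVP//B3LYP-D3(BJ)/def2-SVP in the gas phase.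

Now the two ends of the path. What does each level make of the separated molecules on the left against the ring on the right? The reference has a -54.0 kcal/mol reaction energy between the separate, relaxed molecules of the two sides, in electronic energy at B3LYP-D3(BJ)/def2-SVP in the gas phase. Then come a -47.5 kcal/mol reaction energy between the separate, relaxed molecules of the two sides, in electronic energy at B3LYP/def2-SVP//B3LYP-D3(BJ)/def2-SVP in the gas phase and a -62.7 kcal/mol reaction energy between the separate, relaxed molecules of the two sides, in electronic energy at PBE0-D3(BJ)/def2-SVP//B3LYP-D3(BJ)/def2-SVP in the gas phase. The pair offers a -59.5 kcal/mol reaction energy between the separate, relaxed molecules of the two sides, in electronic energy at M06-2X/6-31G(d)//B3LYP-D3(BJ)/def2-SVP in the gas phase, and then a -53.8 kcal/mol reaction energy between the separate, relaxed molecules of the two sides, in electronic energy at M06-2X/6-311+G(d,p)//B3LYP-D3(BJ)/def2-SVP in the gas phase. The remaining level ends the series with a -55.1 kcal/mol reaction energy between the separate, relaxed molecules of the two sides, in electronic energy at ωB97X-D/def2-TZVP//B3LYP-D3(BJ)/def2-SVP in the gas phase.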